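The reaction `C[C:4]([CH3:1])=[CH:7]/[C:2](C)=[N:9]/c1ccc(Br)cc1>>C[C:4](=[CH2:1])/[CH:7]=[C:2](/C)[NH:9]c1ccc(Br)cc1` starts from a chain with groups on both ends. N9 carries the para-bromophenyl ring and stands doubly bonded to C2. C2 bears a methyl group and is joined to C7, which carries a single hydrogen. C7 stands doubly bonded to C4, and C4 bears two methyl groups, one of them C1 with its hydrogen H1.

What must change? On the right of the arrow the former H1 sits on N9, C1 has become a methylene end, and the aryl ring and the methyl group on C2 stand where they stood. The H1-N9 bond forms and the H1-C1 bond breaks. C1-C4 rises to a double bond and C7-C2 rises to a double bond. C4-C7 drops to a single bond and C2-N9 drops to a single bond.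

The step drawn here, read from left to right, is a [1,5] sigmatropic shift of hydrogen from a methyl group, cis to the imine carbon and facing the lone pair of nitrogen, to the nitrogen of a 1-azadiene, giving a dienamine.

Where was this path located? The saddle point and the minima on both sides were optimised at B3LYP-D3(BJ)/def2-SVP in gas phase. Every other level here is a single point on those geometries.

How high is the barrier at the geometry's own level? What follows is electronic energy at B3LYP-D3(BJ)/def2-SVP in the gas phase, with each barrier counted from the reactant at its lowest located minimum, wherever nothing else is named. On its way from C1 to N9, H1 meets a barrier of 24.9 kcal/mol at B3LYP-D3(BJ)/def2-SVP in the gas phase, in electronic energy, above the reactant at its lowest located minimum.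

What does the geometry's own functional give on a different basis set? The single point there carries a barrier of 28.7 kcal/mol at B3LYP-D3(BJ)/6-31G(d)//B3LYP-D3(BJ)/def2-SVP in the gas phase, in electronic energy, above the reactant at its lowest located minimum.

Which barrier belongs to the other functional on the geometry's own basis set? This single point carries a barrier of 22.9 kcal/mol at PBE0-D3(BJ)/def2-SVP//B3LYP-D3(BJ)/def2-SVP in the gas phase, in electronic energy, above the reactant at its lowest located minimum.

And with that functional on the remaining basis set? Here the saddle point stands at a barrier of 24.4 kcal/mol at PBE0-D3(BJ)/def2-TZVP//B3LYP-D3(BJ)/def2-SVP in the gas phase, in electronic energy, above the reactant at its lowest located minimum.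

What do the same levels give for the two ends of the step? The geometry's own level assigns the step a 3.8 kcal/mol reaction energy at B3LYP-D3(BJ)/def2-SVP in the gas phase, in electronic energy, between the reactant and the product, each at its lowest located minimum. The first single point assigns it an 8.0 kcal/mol reaction energy at B3LYP-D3(BJ)/6-31G(d)//B3LYP-D3(BJ)/def2-SVP in the gas phase, in electronic energy, between the reactant and the product, each at its lowest located minimum. The second has a 3.4 kcal/mol reaction energy at PBE0-D3(BJ)/def2-SVP//B3LYP-D3(BJ)/def2-SVP in the gas phase, in electronic energy, between the reactant and the product, each at its lowest located minimum. The third has a 3.8 kcal/mol reaction energy at PBE0-D3(BJ)/def2-TZVP//B3LYP-D3(BJ)/def2-SVP in the gas phase, in electronic energy, between the reactant and the product, each at its lowest located minimum.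

How far does each barrier lie from the geometry's own value, and in which direction? Taking the levels in the same order, going from B3LYP-D3(BJ)/def2-SVP to B3LYP-D3(BJ)/6-31G(d)//B3LYP-D3(BJ)/def2-SVP, in electronic energy in the gas phase, raises the barrier, counted from the reactant at its lowest located minimum, by 3.8 kcal/mol. For the second single point, going from B3LYP-D3(BJ)/def2-SVP to PBE0-D3(BJ)/def2-SVP//B3LYP-D3(BJ)/def2-SVP, in electronic energy in the gas phase, lowers the barrier, counted from the reactant at its lowest located minimum, by 2.0 kcal/mol. For the third, going from B3LYP-D3(BJ)/def2-SVP to PBE0-D3(BJ)/def2-TZVP//B3LYP-D3(BJ)/def2-SVP, in electronic energy in the gas phase, moves the barrier, counted from the reactant at its lowest located minimum, by 0.5 kcal/mol: the two values count as about the same.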